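`CC(C)/[CH:5]=[S+:1]/[O-:2].C1CC1[CH:4]=[CH2:7]>>CC(C)[C@H:5]1[S:1][O:2][C@H:4](C2CC2)[CH2:7]1`

`CC(C)/[CH:5]=[S+:1]/[O-:2].c1coc([CH:4]=[CH2:7])c1>>CC(C)[C@@H:5]1[S:1][O:2][C@@H:4](c2ccco2)[CH2:7]1`

As drawn, from left to right, either reaction is a 1,3-dipolar cycloaddition of a sulfine (a thiocarbonyl oxide) to an alkene.

The cyclopropyl member and the 2-furyl member differ in one group, the substituent on C4 of the alkene: a cyclopropyl ring in one and a 2-furyl ring in the other. The sulfine is the same in both members. Its central sulfur S1 carries the formal positive charge, is double-bonded to C5 and is singly bonded to O2, which carries the formal negative charge. C5 bears one hydrogen and an isopropyl group. In each alkene, C4 holds one hydrogen and the changed group, and C7 is the methylene end. The cyclopropyl group is a saturated ring of three carbons; the 2-furyl group is a five-membered ring of four carbons and one oxygen, joined through the carbon next to that oxygen. Two bonds form, C5-C7 and O2-C4, so the changed group stands on an atom that gains a bond. C5-S1 drops to a single bond, and C7-C4 drops to a single bond. Each product is a saturated five-membered ring running through C5, S1, O2, C4 and C7, with no formal charges and with stereocentres at C5 and C4.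

The geometries come from the gas phase for both media; either member's barrier starts from the separated molecules; all barriers here are electronic energies from one level, B3LYP-D3(BJ)/def2-SVP; a gap is called only where it is larger than 1.0 kcal/mol. The members are compared by their exo transition states, and the endo ones are left out.

In the gas phase the calculation gives 7.7 kcal/mol for the cyclopropyl member and 5.5 kcal/mol for the 2-furyl member; the 2-furyl member's is the lower by 2.2 kcal/mol.

The cyclopropyl member's barrier stands at 8.7 kcal/mol and the 2-furyl member's at 6.2 kcal/mol in a conductor-like polarizable continuum model of toluene; the gap is 2.5 kcal/mol, and the lower barrier is the 2-furyl member's.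

Between the gas phase and the conductor-like model of toluene the two barriers move by +1.0 kcal/mol (the cyclopropyl member) and +0.7 kcal/mol (the 2-furyl member); the gap between the two, counted as the 2-furyl member's barrier less the cyclopropyl member's, changes from -2.2 kcal/mol to -2.5 kcal/mol, by 0.3 kcal/mol.

Taking the counted pairs of the class together, 436 pairs of 356 reactions, the sizes of the moves have these medians: 1.2 kcal/mol for a barrier, 0.3 kcal/mol for a gap; for eight of ten gaps the move is 0.6 kcal/mol or less; the order that is called in the gas phase, in 297 pairs, stands in the conductor-like model of toluene in 272, is turned round in none and is too close to call in 25; this pair is one of those counted.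

If a further pair of this class is in question, take the gap in the gas phase as the estimate of the gap in the conductor-like model of toluene, usually to within 0.6 kcal/mol; a barrier by itself moves by 1.2 kcal/mol in the median, at least twice as far as a gap (0.3 kcal/mol); none of these numbers says how accurate the continuum model is.

For this pair the gap's move is 0.3 kcal/mol: within the 0.6 kcal/mol that covers eight cases of ten; the order of the two holds, with the 2-furyl member the lower in the gas phase as in the conductor-like model of toluene.

How often such an estimate holds was counted on some computed cases of the class; for further cases it may hold less often.

Oxidised sulfur needs a larger basis than def2-SVP. With the geometries unchanged, a better level, ωB97M-V/def2-TZVP, gives gas-phase barriers of 18.8 kcal/mol for the cyclopropyl member and 17.4 kcal/mol for the 2-furyl member.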